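What can be read off the drawings before any energy is asked for? In `COC(=O)c1ccc([C@H:9]([CH3:5])[O:3][C:1](C)=[O:6])cc1>>COC(=O)c1ccc([CH:9]=[CH2:5])cc1.C[C:1](=[O:3])[OH:6]`, C9 carries O3 of the acetate, the methyl carbon C5 and a 4-(methoxycarbonyl)phenyl group. C5 carries H5, and O6 is the carbonyl oxygen on C1. The second drawing, `CNC(=O)[C@@H:9]([CH3:5])[O:3][C:1](C)=[O:6]>>CNC(=O)[CH:9]=[CH2:5].C[C:1](=[O:3])[OH:6]`, keeps all these named atoms and puts a methylcarbamoyl group on C9. The one change therefore stands directly on a reacting atom.

Which bonds must change in both? H5-C5 breaks, H5-O6 forms and C9-O3 breaks. C5-C9 rises to a double bond, O3-C1 rises to a double bond and C1-O6 drops to a single bond. The reacting atoms form a ring of six atoms at the transition state.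

What should the group on C9 do to the barrier? The forecaster reasoned that C9 would carry positive charge at the saddle point. It thought the aryl ring would stabilise that charge through its pi system. It judged that the para ester group would trim this benefit and would not undo it. The forecaster argued that the carbonyl of the methylcarbamoyl group would destabilise the charge by its inductive pull. It expected the amide to give a weaker stabilisation than the ring. The forecaster concluded that the aryl member would have the lower barrier, and it guessed a definite size for the gap.

What follows is electronic energy at ωB97M-V/def2-TZVP on geometries from B3LYP-D3(BJ)/def2-SVP in the gas phase wherever nothing else is named, with each barrier counted from the reactant at its lowest located minimum. The blind forecast that the 4-(methoxycarbonyl)phenyl member would have the lower barrier holds: the barrier in electronic energy above the reactant at its lowest located minimum at ωB97M-V/def2-TZVP//B3LYP-D3(BJ)/def2-SVP in the gas phase for the methylcarbamoyl member, 53.6 kcal/mol, is higher than that for the 4-(methoxycarbonyl)phenyl member, 50.0 kcal/mol. How large is the effect of the change? The barrier in electronic energy above the reactant at its lowest located minimum at ωB97M-V/def2-TZVP//B3LYP-D3(BJ)/def2-SVP in the gas phase of the methylcarbamoyl member lies 3.6 kcal/mol above that of the 4-(methoxycarbonyl)phenyl member. The blind forecast of 4.0 kcal/mol for the gap by which the 4-(methoxycarbonyl)phenyl member would lie below the other, both barriers taken in electronic energy above the reactant at its lowest located minimum at ωB97M-V/def2-TZVP//B3LYP-D3(BJ)/def2-SVP in the gas phase, came out 0.4 kcal/mol too large, which counts as a hit.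

What does each transition state look like? For this question, bond orders are Wiberg bond orders in the IAO basis, at B3LYP-D3(BJ)/def2-SVP. The varied group stands on C9. The bond to ask about at that atom is C9-O3: how far has it come against the two bonds to H5? At the transition state of the 4-(methoxycarbonyl)phenyl member, C9-O3 is further along than H5-C5, and C9-O3 is further along than H5-O6 at the transition state of the 4-(methoxycarbonyl)phenyl member. For the other group, at the transition state of the methylcarbamoyl member, C9-O3 is further along than H5-O6.

Do the two members part ways in these three bonds? The two members are about the same in the H5-O6 distance, the H5-C5 distance, the C9-O3 distance, the share of its change in bond order that H5-O6 has made, the share of its change in bond order that H5-C5 has made and the share of its change in bond order that C9-O3 has made, all at the transition state. Where on the path does the saddle point stand? The transition state is central in both members.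

A sceptic still has to ask where the step ends. The reaction energy in electronic energy between the separate, relaxed molecules of the two sides at ωB97M-V/def2-TZVP//B3LYP-D3(BJ)/def2-SVP in the gas phase for the methylcarbamoyl member, 19.6 kcal/mol, is higher than that for the 4-(methoxycarbonyl)phenyl member, 18.0 kcal/mol. Does the order of the two barriers hang on the method?

The barrier in electronic energy above the reactant at its lowest located minimum at B3LYP-D3(BJ)/def2-SVP in the gas phase for the 4-(methoxycarbonyl)phenyl member, 43.9 kcal/mol, is lower than that for the methylcarbamoyl member, 48.2 kcal/mol.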